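What barrier does the step drawn here carry in two kinds of calculation, and where does that step stand among its class? The bonds to be made and broken in `C[C:7](=O)[O:4][C:9](=O)[C:1](N)=O>>C[C:7](=O)[C:1](N)=O.O=[C:9]=[O:4]` are these: C7-C1 is made, C9-C1 and C7-O4 are broken. What changes in this step is this: a carbon-carbon bond forms, a carbon-carbon bond breaks, a carbon-oxygen bond breaks and a carbon-oxygen single bond becomes a double bond; the class of this step holds steps that start from one molecule, taken from two public data sets and computed anew, that share one pattern of such changes with it. Of a structure only the changing bonds, and which of them have an atom in common, decide on membership; 10 non-hydrogen atoms is the largest member's size. The reactant `C[C:7](=O)[O:4][C:9](=O)[C:1](N)=O` is an open chain, a mixed anhydride. C7 carries a methyl group and a carbonyl oxygen, and it is bonded through the bridging oxygen O4 to C9. C9 carries a carbonyl oxygen of its own and is bonded to C1, the carbonyl carbon of a primary amide, which bears the amino group and its carbonyl oxygen. The carbonyl carbons C9 and C1 stand side by side, and O4 is the one link between C7 and that pair. At the saddle point C7, O4, C9 and C1 form a ring of four atoms. What is new in the product `C[C:7](=O)[C:1](N)=O` is the bond C7-C1: C7 now bears the amide carbon in place of O4, and is a ketone carbon next to the amide carbon. The other product, `O=[C:9]=[O:4]`, is carbon dioxide, in which C9-O4 rises to a double bond and C9 bears two doubly bonded oxygens. Both barriers are electronic energies in the gas phase, counted from the minimum at the reactant end of the path, on geometries from B3LYP-D3(BJ)/def2-SVP. 66.7 kcal/mol at M06-2X/def2-TZVP, 65.0 kcal/mol at ωB97M-V/def2-TZVP: this step's barrier moves by -1.7 kcal/mol between the two. In its class, 107 steps computed alike, the same change comes to -1.2 kcal/mol in the median and to between -2.2 kcal/mol and 0.0 kcal/mol in eight of ten: this step lies inside that span. For a next step computed alike expect the barrier at ωB97M-V/def2-TZVP within 1.2 kcal/mol of its barrier at M06-2X/def2-TZVP plus the class's median: in the class itself that held for eight of ten or more of the steps. For this step the sum of 66.7 kcal/mol and the median is 65.5 kcal/mol; the barrier at ωB97M-V/def2-TZVP is 65.0 kcal/mol, 0.5 kcal/mol away, within the allowance; without the median the distance is 1.7 kcal/mol. The 107 steps counted include this step.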